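A: The forecaster had only the drawn structures, the bonds that change, the level and the medium. It had no geometry and no energy. The reactant is `N=C=COCCN`, labelled `N[CH2:9][CH2:4][O:7][CH:6]=[C:1]=[NH:2]`, and the product is `[H]/[N:2]=[C:1](\[CH:6]=[O+:7]/[CH2-:4])[CH2:9]N`.

B: What can anyone read off those drawings?

A: C9 is the methylene carbon that carries the amino group. In the reactant it is joined to C4, the methylene carbon on O7. In the product it sits on C1, the middle carbon of the cumulated unit. C9-C1 forms and C4-C9 breaks. The product is drawn with a negative formal charge on C4 and a positive one on O7.

B: How did the forecaster get from there to a barrier?

A: The forecaster reasoned that an alkyl carbon should migrate poorly, since it has no lone pair and no pi system to help the transfer. It thought that C1 would be a weak partner for the attack. It also thought, mistakenly, that the amino group would give the departing carbon no support; in fact the nitrogen lone pair can stabilise cationic or radical character at C9. The forecaster argued that donation from O7 would build up charge separation. On that reasoning the barrier was expected to exceed that of an ordinary pericyclic shift.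

B: And the look of the saddle point?

A: The forecaster judged that a charge-separated product should lie above the neutral reactant, so the transition state should be late. It expected a long breaking bond, and it expected a forming bond already rather short.

B: Then start with the geometry. Where does C9 stand between its two partners?

A: For reference, the optimised minima have C4-C9 at 1.55 Å at the reactant end of the path and C9-C1 at 1.52 Å at the product end of the path. The saddle point itself has C9-C1 at 1.97 Å at the transition state. On that distance, the forecast of 2.05 Å for C9-C1 is 0.08 Å longer than the calculated value and counts as a hit.

B: And the bond to C4?

A: There the structure shows C4-C9 at 2.16 Å. The forecast of 2.25 Å for C4-C9 is 0.09 Å longer than the calculated value and counts as a hit.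

B: Is it a true saddle point, and what moves in its mode?

A: It carries a single imaginary frequency of 692i cm-1. Within that motion, C9-C1 makes up 63% of the stretching of the two forming and breaking bonds in the imaginary mode, and C4-C9 makes up 37% of the stretching of the two forming and breaking bonds in the imaginary mode. As for the course of the path, the path has a single stage.

B: Lengths alone say little about how far the bonding has come. What are the bond orders?

A: A word on definitions: charges are IAO charges and bond orders are Wiberg bond orders in the IAO basis, at B3LYP-D3(BJ)/def2-SVP. By that measure the migrating carbon has a C9-C1 bond order of 0.50 at the transition state and a C4-C9 bond order of 0.40. The neighbouring bonds show a C4-O7 bond order of 1.21, a C6-C1 bond order of 1.50 and an N2-C1 bond order of 1.82.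

B: Expressed as progress?

A: C9-C1 has made 51% of its change in bond order, and C4-C9 has made 60% of its change in bond order. Over both, the two forming and breaking bonds have made 55% of their change in bond order on average, with a synchronicity of 0.92 at the transition state. Regarding the position along the path, the blind forecast that the transition state would be late does not hold: this is a central transition state.

B: Do the charges on the migrating carbon move?

A: C9 carries -0.14 e on C9 at the reactant end of the path and -0.19 e on C9 at the transition state.

B: Now the energies. Under which convention?

A: Here the level is ωB97M-V/def2-TZVP//B3LYP-D3(BJ)/def2-SVP in the gas phase and the energies are given in electronic energy, unless something else is named; a barrier is counted from the minimum at the reactant end of the path. Between the two ends the calculation gives a reaction energy in electronic energy between the minima at the two ends of the path at ωB97M-V/def2-TZVP//B3LYP-D3(BJ)/def2-SVP in the gas phase that comes to 34.1 kcal/mol.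

B: How high is the climb, and do the functionals differ?

A: The geometry level yields a 65.3 kcal/mol barrier in electronic energy above the minimum at the reactant end of the path at B3LYP-D3(BJ)/def2-SVP in the gas phase. A second functional returns a 70.3 kcal/mol barrier in electronic energy above the minimum at the reactant end of the path at M06-2X/def2-TZVP//B3LYP-D3(BJ)/def2-SVP in the gas phase. The reference value is a 70.3 kcal/mol barrier in electronic energy above the minimum at the reactant end of the path at ωB97M-V/def2-TZVP//B3LYP-D3(BJ)/def2-SVP in the gas phase.

B: And against that value?

A: The blind forecast of 62.0 kcal/mol for the barrier in electronic energy above the minimum at the reactant end of the path at ωB97M-V/def2-TZVP//B3LYP-D3(BJ)/def2-SVP in the gas phase lies 8.3 kcal/mol under the calculated value.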